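Which groups sit on or next to the reacting atoms in `C[N-:8][N+:5]#[C:6]C(F)(F)F.N#CC[CH:3]=[CH2:9]>>C[N:8]1[N:5]=[C:6](C(F)(F)F)[C@H:3](CC#N)[CH2:9]1`? As drawn, from left to right, this step is a 1,3-dipolar cycloaddition of a nitrile imine to an alkene.

What does the nitrile imine bring? Three reacting atoms in a chain. The end nitrogen N8 bears a methyl group and the formal negative charge. The central nitrogen N5 bears the formal positive charge. The end carbon C6 bears a trifluoromethyl group and is drawn with a triple bond to N5.

What does the alkene bring? Two reacting atoms, C3 and C9, joined by a double bond. C3 bears one hydrogen and a cyanomethyl group, and C9 is a methylene end.

Which bonds are new on the product side? Two bonds form: C6-C3 and N8-C9. One joins the carbon bearing the trifluoromethyl group to the carbon bearing the cyanomethyl group, and the other joins the methylated nitrogen to the methylene end.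

Which bonds are gone? The drawing shows no bond lost outright. C3-C9 drops to a single bond, and C6-N5, triple on the left, is a double bond on the right.

What stands on the right? One neutral molecule, `C[N:8]1[CH2:9][C@@H:3](CC#N)[C:6](C(F)(F)F)=[N:5]1`, with a ring of five atoms: N8, N5, C6, C3 and C9. C3 is a stereocentre, drawn with one configuration.

Throughout this class two molecules become one; the two reaction energies told here are taken between the separate, relaxed molecules of the two sides, as the product side's energy less the reactant side's; energies, geometries and harmonic frequencies alike come from B3LYP-D3(BJ)/def2-SVP, gas phase. This step's reaction energy: -71.2 kcal/mol in electronic energy, -66.1 kcal/mol with zero-point energy; the correction is +5.1 kcal/mol. Zero-point energy is what vibrations hold even at absolute zero; where two molecules join, part of their translation and rotation turns into new vibrations, which add to the product side's zero-point energy. Taking every class together, over 22,029 computed steps in which two molecules become one, none larger than 28 non-hydrogen atoms, around a median of +4.5 kcal/mol, four in five of the corrections lie from +3.4 kcal/mol to +5.6 kcal/mol; for a step whose class is not counted, that gives: electronic reaction energy plus 4.5 kcal/mol, margin 1.1 kcal/mol. That count is mostly of cycloadditions, though, and a whole class of any kind can lie outside its margin. +5.7 kcal/mol is the median correction of 324 counted steps of this one class; four in five of them lie from +4.5 kcal/mol to +6.3 kcal/mol; this step lies inside that range. With the class known, add 5.7 kcal/mol to a further step's electronic reaction energy to get the one with zero-point energy, with a margin of 1.2 kcal/mol, that range's farthest reach from its median; neither margin says how accurate a reaction energy is at this level: each measures the spread of the correction. Here the rule by the count of molecules yields -66.7 kcal/mol and the calculation -66.1 kcal/mol: a gap of 0.6 kcal/mol, inside that rule's margin of 1.1 kcal/mol. Worked with the class's median, -71.2 kcal/mol plus 5.7 kcal/mol comes to -65.5 kcal/mol, 0.6 kcal/mol from the computed -66.1 kcal/mol, inside the class's margin of 1.2 kcal/mol; here the two rules come equally near.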